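`COc1ccc([C:9]2=[CH:7][C@H:1]3O[C@@H:8]2[CH:3]=[CH:4]3)cc1`

Let us start with what sits on the atoms that matter. C9 carries the para-methoxyphenyl ring and is double-bonded to C7, and C7 carries one hydrogen. C7 is also joined to the bridgehead C1, and C9 to the other bridgehead, C8. Each bridgehead carries one hydrogen, and one oxygen bridges the two. A second two-carbon bridge runs from C1 through C4 and C3 to C8, with a double bond between C3 and C4.

We write the step on the board as `COc1ccc([C:9]2=[CH:7][C@H:1]3O[C@@H:8]2[CH:3]=[CH:4]3)cc1>>COc1ccc([C:9]#[CH:7])cc1.o1[cH:1][cH:4][cH:3][cH:8]1`.

The step drawn here, read from left to right, is a retro-Diels-Alder loss of an alkyne from a 7-oxanorbornadiene to a furan.

Two bonds break as drawn, C1-C7 and C8-C9. C1, C4, C3 and C8 stay with the oxygen in a five-membered ring, and C7 and C9 leave with the para-methoxyphenyl ring, joined by a triple bond.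

What would one expect from these structures alone? The forecaster reasoned that both fragments would gain a great deal of stabilization (a mistake, since only the furan does, by becoming aromatic) and that this should keep the barrier below that of a plain carbocyclic adduct. It reasoned that radical or cationic character at C9 would spread into the ring and draw support from the para methoxy group. C8-C9 should therefore lengthen first, with C1-C7 following. The forecaster concluded that both bonds would still break in a single event, with one transition state and no intermediate. The transition state should be central, with both bonds partly broken.

Now we need energies and bond orders. What follows is electronic energy at B3LYP-D3(BJ)/def2-SVP in the gas phase wherever nothing else is named, with each barrier counted from the minimum at the reactant end of the path. By bond order is meant the Wiberg bond order in the IAO basis, by charge the IAO charge.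

We put our eyes on C1-C7 and C8-C9 as we walk along the path. 3% into the stretch of the path in which the bonds change, the electronic energy at B3LYP-D3(BJ)/def2-SVP in the gas phase stands at 8.4 kcal/mol above the minimum at the reactant end of the path; C1-C7 is 1.60 Å long (bond order 0.94), C8-C9 is 1.71 Å long (0.87).

Where does the transition state lie? The transition state comes at 52% of the stretch of the path in which the bonds change. The blind forecast that the transition state would be central holds: judged by how far the bond changes have come, the transition state is central.

How high is that saddle point? The top of the climb comes with a barrier in electronic energy above the minimum at the reactant end of the path at B3LYP-D3(BJ)/def2-SVP in the gas phase that comes to 35.8 kcal/mol. Beside it stands a barrier in electronic energy above the minimum at the reactant end of the path at ωB97M-V/def2-TZVP//B3LYP-D3(BJ)/def2-SVP in the gas phase that comes to 41.4 kcal/mol. On the height of the climb, the blind forecast of 24.0 kcal/mol for the barrier in electronic energy above the minimum at the reactant end of the path at B3LYP-D3(BJ)/def2-SVP in the gas phase was 11.8 kcal/mol too low.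

Do C1-C7 and C8-C9 change together or one after the other? C1-C7 reaches half of its change at 50% of the stretch of the path in which the bonds change, and C8-C9 reaches half of its change at 41% of that stretch. The blind forecast that C8-C9 would change before C1-C7 along the path has the numbers leaning for it: they put C8-C9 ahead, though not by enough on every measure for a firm call. For the shape of the path, the forecast that the path would run in one stage holds: the path runs in one stage.

Now we look again at C1-C7 and C8-C9 on the far side of the saddle point. 96% into the stretch of the path in which the bonds change, the electronic energy at B3LYP-D3(BJ)/def2-SVP in the gas phase stands at 21.5 kcal/mol above the minimum at the reactant end of the path; C1-C7 is 2.54 Å long (bond order 0.06), C8-C9 is 2.68 Å long (0.05). At 96% of that stretch the path is not yet at its end: the energy there lies 16.2 kcal/mol above the minimum at the product end of the path. The step has a reaction energy of 5.3 kcal/mol in electronic energy between the minima at the two ends of the path at B3LYP-D3(BJ)/def2-SVP in the gas phase.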